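Follow the reaction `C[C:5]#[N+:8][O-:4].C[C:9](C)=[N:1]CC#N>>C[C:5]1=[N:8][O:4][C:9](C)(C)[N:1]1CC#N` along its path, and say where the transition state lies and how high the barrier stands.

Two bonds have to be made, C5-N1 and O4-C9, and no bond is drawn as breaking. C5-N8, drawn triple, drops to a double bond. N1-C9, drawn double, drops to a single bond. N8-O4 is drawn single on both sides. Two molecules enter and one leaves, with every atom of both kept.

In `C[C:5]#[N+:8][O-:4]` C5 carries a methyl group and is joined to N8, which bears the positive charge, and N8 is joined to O4, which bears the negative charge. In `C[C:9](C)=[N:1]CC#N` C9 carries two methyl groups, and N1 carries a methylene group with the cyano group on it. C5 and O4 are the two ends of the chain C5, N8, O4, and they take up N1 and C9, the two atoms of the imine double bond. The product `C[C:5]1=[N:8][O:4][C:9](C)(C)[N:1]1CC#N` bears neither formal charge, and its five-membered ring runs through C5, N8, O4, C9 and N1. C5 keeps its methyl group and C9 its two. The cyano group is drawn alike on both sides.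

The step drawn here, read from left to right, is a 1,3-dipolar cycloaddition of a nitrile oxide to an imine. The path runs in one stage.

Energies and bond orders now come in. Energies are given in electronic energy at B3LYP-D3(BJ)/def2-SVP in the gas phase, unless something else is named, and a barrier is counted from the complex of the two partners. The bond orders are of Wiberg's kind, in the IAO basis. The two pairs of atoms to watch are C5 with N1 and O4 with C9. 4% into the stretch of the path in which the bonds change, the electronic energy at B3LYP-D3(BJ)/def2-SVP in the gas phase stands at 12.2 kcal/mol above the complex of the two partners; C5-N1 is 2.40 Å long (bond order 0.07), O4-C9 is 2.55 Å long (0.06).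

Where does the transition state lie? The transition state lies at 28% of the stretch of the path in which the bonds change. What do C5-N1 and O4-C9 look like at the transition state? 28% into the stretch of the path in which the bonds change, the electronic energy at B3LYP-D3(BJ)/def2-SVP in the gas phase stands at 18.0 kcal/mol above the complex of the two partners; C5-N1 is 2.06 Å long (bond order 0.32), O4-C9 is 2.33 Å long (0.19).

How high is the barrier there? The calculation gives the step an 18.0 kcal/mol barrier in electronic energy above the complex of the two partners at B3LYP-D3(BJ)/def2-SVP in the gas phase. Beside it stands a 19.8 kcal/mol barrier in electronic energy above the complex of the two partners at ωB97M-V/def2-TZVP//B3LYP-D3(BJ)/def2-SVP in the gas phase.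

How far have the two forming bonds come at that point? The two forming bonds have made 25% of their change in bond order at the transition state, on average: by that measure (under 40% early, over 60% late) it is early; where it lies on the way, in per cent of the stretch, is another measure.

Back to C5-N1 and O4-C9. 98% into the stretch of the path in which the bonds change, the electronic energy at B3LYP-D3(BJ)/def2-SVP in the gas phase stands at 25.4 kcal/mol below the complex of the two partners; C5-N1 is 1.43 Å long (bond order 1.02), O4-C9 is 1.46 Å long (0.89). At 98% of that stretch the path is not yet at its end: the energy there lies 5.1 kcal/mol above the minimum at the product end of the path. For the whole step the calculation finds a reaction energy in electronic energy between the minima at the two ends of the path at B3LYP-D3(BJ)/def2-SVP in the gas phase that comes to -30.5 kcal/mol.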